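`COC(=O)[C:6](C#N)=[N+:8]=[N-:7].C1CC1[N:4]=[CH2:1]`

Five atoms make up the ring in which the bonds change, three from one molecule and two from the other: C6, N8 and N7 meet C1 and N4. The step as drawn is `COC(=O)[C:6](C#N)=[N+:8]=[N-:7].C1CC1[N:4]=[CH2:1]>>COC(=O)[C@@:6]1(C#N)[N:8]=[N:7][N:4](C2CC2)[CH2:1]1`. The step drawn here, read from left to right, is a 1,3-dipolar cycloaddition of a diazo compound to an imine. Partner A is `COC(=O)[C:6](C#N)=[N+:8]=[N-:7]`, which bears C6, N7 and N8, and partner B is `[CH2:1]=[N:4]C1CC1`, which bears C1 and N4.

Start with the substituents on these atoms. C6 carries an ester group and a cyano group and is double-bonded to N8. N8 bears the formal positive charge, and the terminal atom N7 bears the formal negative charge. On the other side, C1 is a methylene end, double-bonded to N4, and N4 carries a cyclopropyl group.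

Two bonds form: C6-C1 and N7-N4. C6-N8 drops to a single bond. C1-N4 drops to a single bond as well. N8-N7 is drawn double on both sides. In the product, C6 has four different neighbours: the ester carbon, the cyano carbon, N8 and C1.

Several questions are open. How long are the two new bonds at the saddle point, and how far has each come? Where does that point lie along the path? Does anything intervene between the two ends of the path? Which partner gives electrons to the other, and what does it cost to bend each partner into shape? How high is the barrier, and where does the step end?

The optimised transition state has C6-C1 at 2.06 Å and N7-N4 at 2.00 Å at the transition state. The corresponding product values are a C6-C1 distance of 1.55 Å at the product end of the path and an N7-N4 distance of 1.34 Å. The shape of the transition state is s-trans: the non-reacting carbonyl group on C6 has its oxygen on the side of its bond to C6 away from the double bond C6-N8.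

Bond orders are Wiberg bond orders in the IAO basis and charges are IAO charges, at B3LYP-D3(BJ)/def2-SVP. The bond order of C6-C1 at the transition state, 0.45, and that of N7-N4, 0.43, are about the same. In terms of progress, C6-C1 stands at 46% of its change in bond order at the transition state, and N7-N4 stands at 36% of its change in bond order. The forming pair shows a synchronicity of 0.87 at the transition state. Among the bonds present in the reactants, the optimised structure has C6-N8 with a bond order of 1.06 at the transition state, C1-N4 with a bond order of 1.46 and N8-N7 with a bond order of 2.29. As for the position on the path, the saddle point is central, and the path runs in one stage.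

Now the direction of electron flow. The gap from the HOMO of partner B to the LUMO of partner A at B3LYP-D3(BJ)/def2-SVP, 4.0 eV, is smaller than the gap from the HOMO of partner A to the LUMO of partner B at B3LYP-D3(BJ)/def2-SVP, 7.2 eV. In the charges, partner B has given up 0.03 e of charge at the transition state, and partner A has taken up 0.03 e of charge at the transition state.

The energies come next. The setting, unless another is named: free energy (harmonic, 1 M), PBE0-D3(BJ)/def2-SVP//B3LYP-D3(BJ)/def2-SVP, the gas phase, with a barrier measured from the separated molecules. For the cost of bending the partners, the electronic distortion energy of partner A at B3LYP-D3(BJ)/def2-SVP in the gas phase, 32.8 kcal/mol, is larger than that of partner B, 10.1 kcal/mol. Against this cost stands an electronic interaction energy of -21.7 kcal/mol between the two distorted partners at the transition state at B3LYP-D3(BJ)/def2-SVP in the gas phase.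

The electronic profile has a barrier of 21.1 kcal/mol at B3LYP-D3(BJ)/def2-SVP in the gas phase, in electronic energy, above the separated molecules. The calculation gives a barrier of 31.7 kcal/mol at PBE0-D3(BJ)/def2-SVP//B3LYP-D3(BJ)/def2-SVP in the gas phase, in free energy (harmonic, 1 M), above the separated molecules. The step ends with a reaction energy of -11.5 kcal/mol at PBE0-D3(BJ)/def2-SVP//B3LYP-D3(BJ)/def2-SVP in the gas phase, in free energy (harmonic, 1 M), between the separate, relaxed molecules of the two sides.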